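`CC(=O)OC[C:1](=[C:5]=[O:10])[C:8](C)=[O:4].C[C:9]#[CH:3]>>CC(=O)OC[c:1]1[c:5](=[O:10])[cH:3][c:9](C)[o:4][c:8]1C`

`COC[C:1](=[C:5]=[O:10])[C:8](C)=[O:4].C[C:9]#[CH:3]>>COC[c:1]1[c:5](=[O:10])[cH:3][c:9](C)[o:4][c:8]1C`

The two reactions drawn here belong to one class: read from left to right, each is a [4+2] cycloaddition of an alpha-oxoketene with an alkyne to a 4H-pyran-4-one.

The single change between the two structures lies on one oxygen atom: in the acetoxymethyl member it carries an acetyl group, in the methoxymethyl member a methyl group. That oxygen hangs on a methylene carbon, and the methylene carbon stands on C1. In both members, C1, C5 and O10 make up the ketene unit. C1 also carries a ketone carbon, C8, which bears a methyl group and is double-bonded to O4. The partner in both is propyne, with a triple bond between C3, which bears a hydrogen, and C9, which bears a methyl group.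

Two bonds form, O4-C9 and C5-C3, and no bonded pair of atoms comes apart. C9-C3 drops to a double bond, O4-C8 and C1-C5 each drop to a single bond, and C8-C1 rises to a double bond. C1 stands in neither new bond, but it is next to C5, which does. The changed group therefore sits further off, beyond the methylene carbon and its oxygen.

Each product has a six-membered ring of one oxygen and five carbons, with a ring carbonyl group, two methyl groups flanking the ring oxygen and one ring hydrogen. The side chain stays intact on the ring carbon next to the carbonyl group.

The energies in both media rest on the geometries optimised in the gas phase; a barrier means, for both members, the height above the separated molecules; at 1.0 kcal/mol or less a gap counts as too close to call; the kind of energy and the level stay the same throughout: electronic energy, at B3LYP-D3(BJ)/def2-SVP.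

In the gas phase, the acetoxymethyl member has a barrier of 18.6 kcal/mol and the methoxymethyl member one of 13.4 kcal/mol: the two lie 5.2 kcal/mol apart, and the methoxymethyl member has the lower barrier.

In a conductor-like polarizable continuum model of acetonitrile the barrier is 20.2 kcal/mol for the acetoxymethyl member and 15.7 kcal/mol for the methoxymethyl member: the methoxymethyl member has the lower barrier, by 4.5 kcal/mol.

With the change of medium the acetoxymethyl member's barrier moves by +1.6 kcal/mol and the methoxymethyl member's by +2.3 kcal/mol; with its sign, as the methoxymethyl member's barrier less the acetoxymethyl member's, the gap reads -5.2 kcal/mol and then -4.5 kcal/mol: a move of 0.7 kcal/mol.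

With 301 pairs of 218 reactions of this class counted, the median size of a barrier's move is 2.6 kcal/mol, that of a gap's move 0.4 kcal/mol; 0.7 kcal/mol or less is the move of eight gaps in ten; 196 of the pairs have a gap that is called in the gas phase: in the conductor-like model of acetonitrile the order is kept in 170 of these, turned round in 2 and too close to call in 24; this pair is among those counted.

As for a further pair of this class, the estimate of the gap in the conductor-like model of acetonitrile is the gap in the gas phase, to within 0.7 kcal/mol in eight cases of ten; a single barrier is another matter: its median move, 2.6 kcal/mol, is at least twice the gap's, 0.4 kcal/mol; how true the continuum model is lies outside these numbers.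

The gap of this pair moves by 0.7 kcal/mol, which lies within the 0.7 kcal/mol that covers eight cases of ten; and the order stands: the lower barrier is the methoxymethyl member's in the gas phase and in the conductor-like model of acetonitrile.

How often such an estimate holds was counted on some computed cases of the class; for further cases it may hold less often.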